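The question: which numbers can be quoted as the barrier of one saddle point, taking the step below as the case?

In `C1CC1[C:9]#[N+:2][CH2-:8].CCC[C:3]#[N:4]>>CCC[C:3]1=[N:4][CH2:8][N:2]=[C:9]1C1CC1`, a cyclopropyl ring sits on C9 and a propyl chain on C3. C9 is joined to N2, which carries the formal positive charge, and N2 is joined to C8, a methylene end with the formal negative charge. In the second molecule, C3 is triple-bonded to N4. C9-C3 and C8-N4 are the two bonds that form. C3-N4 and C9-N2 are each drawn triple on the left and double on the right. The product holds a five-membered ring.

The step drawn here, read from left to right, is a 1,3-dipolar cycloaddition of a nitrile ylide to a cyano group.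

How high is the barrier of this step? What becomes of that number when the kind of energy, the level or the medium is varied?

The level is ωB97M-V/def2-TZVP//B3LYP-D3(BJ)/def2-SVP in the gas phase, the energies are given in electronic energy and a barrier is counted from the separated molecules, unless something else is named. This step has a barrier of 9.7 kcal/mol above the separated molecules, in electronic energy at ωB97M-V/def2-TZVP//B3LYP-D3(BJ)/def2-SVP in the gas phase.

Take the kinds of energy in turn. Zero-point energy comes first and brings a barrier of 10.6 kcal/mol above the separated molecules, in electronic energy with zero-point energy at ωB97M-V/def2-TZVP//B3LYP-D3(BJ)/def2-SVP in the gas phase. Enthalpy then gives a barrier of 10.4 kcal/mol above the separated molecules, in enthalpy at ωB97M-V/def2-TZVP//B3LYP-D3(BJ)/def2-SVP in the gas phase. The free energy of activation is the free energy of the saddle point minus that of the starting molecules, and it is the quantity that enters a rate expression. For this step the calculation has a barrier of 22.2 kcal/mol above the separated molecules, in free energy (harmonic, 1 atm) at ωB97M-V/def2-TZVP//B3LYP-D3(BJ)/def2-SVP in the gas phase. The treatment of low modes comes next, with a barrier of 23.3 kcal/mol above the separated molecules, in free energy (low modes after Grimme, 1 atm) at ωB97M-V/def2-TZVP//B3LYP-D3(BJ)/def2-SVP in the gas phase. The standard state is the last choice of this kind. The harmonic treatment on that footing yields a barrier of 20.3 kcal/mol above the separated molecules, in free energy (harmonic, 1 M) at ωB97M-V/def2-TZVP//B3LYP-D3(BJ)/def2-SVP in the gas phase. The low-mode treatment on the same footing yields a barrier of 21.4 kcal/mol above the separated molecules, in free energy (low modes after Grimme, 1 M) at ωB97M-V/def2-TZVP//B3LYP-D3(BJ)/def2-SVP in the gas phase.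

Now the geometries stay and the level varies. On the geometries optimised at B3LYP-D3(BJ)/def2-SVP, the saddle point's and those of the minima on both sides, the barrier in electronic energy above the separated molecules in the gas phase comes to 7.1 kcal/mol at B3LYP-D3(BJ)/def2-SVP, 8.9 kcal/mol at B3LYP-D3(BJ)/def2-TZVP, 7.8 kcal/mol at M06-2X/6-31G(d), 9.1 kcal/mol at ωB97X-D/def2-SVP and 9.7 kcal/mol at ωB97M-V/def2-TZVP. How far does each level stand from the one used for the geometries? Three of them can be set against it in turn. In the first comparison, set against B3LYP-D3(BJ)/def2-SVP, B3LYP-D3(BJ)/def2-TZVP//B3LYP-D3(BJ)/def2-SVP raises the barrier, counted from the separated molecules, by 1.8 kcal/mol; both barriers are in electronic energy in the gas phase. In the second, set against B3LYP-D3(BJ)/def2-SVP, ωB97X-D/def2-SVP//B3LYP-D3(BJ)/def2-SVP raises the barrier, counted from the separated molecules, by 2.0 kcal/mol; both barriers are in electronic energy in the gas phase. In the third, set against B3LYP-D3(BJ)/def2-SVP, M06-2X/6-31G(d)//B3LYP-D3(BJ)/def2-SVP moves the barrier, counted from the separated molecules, by 0.7 kcal/mol: the two values count as about the same; both barriers are in electronic energy in the gas phase.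

The medium is the last thing to vary, with two solvents and two continuum models of each. At B3LYP-D3(BJ)/def2-SVP, in electronic energy, a conductor-like polarizable continuum model of acetonitrile in place of the gas phase raises the barrier, counted from the separated molecules, by 1.4 kcal/mol. Likewise, at B3LYP-D3(BJ)/def2-SVP, in electronic energy, the SMD (solvation model based on density) continuum model of acetonitrile in place of the gas phase raises the barrier, counted from the separated molecules, by 1.6 kcal/mol. For the other solvent, at B3LYP-D3(BJ)/def2-SVP, in electronic energy, a conductor-like polarizable continuum model of toluene in place of the gas phase moves the barrier, counted from the separated molecules, by 0.8 kcal/mol: the two values count as about the same. Likewise, at B3LYP-D3(BJ)/def2-SVP, in electronic energy, the SMD (solvation model based on density) continuum model of toluene in place of the gas phase raises the barrier, counted from the separated molecules, by 1.1 kcal/mol.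

Where does the step lead? The path has a -53.2 kcal/mol reaction energy between the minima at the two ends of the path, in electronic energy at B3LYP-D3(BJ)/def2-SVP in the gas phase. The same path has a -57.3 kcal/mol reaction energy between the minima at the two ends of the path, in electronic energy at ωB97M-V/def2-TZVP//B3LYP-D3(BJ)/def2-SVP in the gas phase.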